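A methyl group and a cyano group sit on one ring carbon of a cyclopropane in the reactant of this step: `C[C:6]1([C:4]#[N:2])CC1>>C[C:6]1([N+:2]#[C-:4])CC1`. What changes in this step is this: a carbon-nitrogen bond forms and a carbon-carbon bond breaks; the class of this step holds steps that start from one molecule, taken from two public data sets and computed anew, that share one pattern of such changes with it. Membership goes by the changing bonds and by which of them share an atom, not by what else the molecule bears; the largest member has 10 non-hydrogen atoms.

Start with the reacting atoms. C6 is the ring carbon that bears both substituents: its four neighbours are the two other ring carbons, the methyl carbon and C4, and it carries no hydrogen. C4 is the carbon of the cyano group, joined to C6 by a single bond and to N2 by a triple bond. N2 is the end atom of that group and has no other neighbour. As drawn, the reactant has no formal charge on any atom. Both atoms of the cyano group take part in the change at C6. The C6-C4 bond breaks and the C6-N2 bond forms, and both of these bonds belong to the same ring carbon. What is new in the product is the link from C6 to N2: the group now hangs on the ring through its nitrogen. N2 bears a formal positive charge and stands between C6 and C4, and C4 is now a terminal carbon with a formal negative charge, bonded to N2 alone. The product is an isocyanide.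

Counted from the minimum at the reactant end of the path: electronic energies, gas phase, geometries from B3LYP-D3(BJ)/def2-SVP throughout. The barrier of this step: 64.0 kcal/mol at B3LYP-D3(BJ)/def2-SVP; 59.6 kcal/mol at ωB97M-V/def2-TZVP; the move, -4.4 kcal/mol. Of its class 297 steps are computed alike: for them that move has a median of -1.9 kcal/mol, and eight of ten lie between -5.2 kcal/mol and +5.7 kcal/mol: this step lies inside that span. The class moves by -1.9 kcal/mol in the median, by less than its allowance; on a single step the median may help or not; the barrier at ωB97M-V/def2-TZVP of a next step computed alike is estimated by its barrier at B3LYP-D3(BJ)/def2-SVP with the class's median added, give or take 7.6 kcal/mol: in the class itself that held for eight of ten or more of the steps. This step's own barriers, 64.0 kcal/mol at B3LYP-D3(BJ)/def2-SVP and 59.6 kcal/mol at ωB97M-V/def2-TZVP, differ by 4.4 kcal/mol; the class's median added gives a sum of 62.1 kcal/mol, 2.5 kcal/mol away: within the allowance. This step is one of the 297 steps counted.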